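The forecaster thought of the ring before anything else. We put the step on the board as drawn: `COC(OC)[n:8]1[n:4][n:6][c:3](-c2ccccc2)[n:5]1>>COC(OC)[N-:8][N+:5]#[C:3]c1ccccc1.[N:4]#[N:6]`. The ring has five atoms, four nitrogens and one carbon. C3 carries the phenyl group, N8 carries the dimethoxymethyl group, and N5 is bonded to both of them. C3-N6 and N8-N4 break, N4 and N6 leave as dinitrogen, and N8, N5 and C3 stay joined in an open chain. The step drawn here, read from left to right, is a loss of dinitrogen from a 2,5-disubstituted tetrazole to a nitrile imine.

Let us take the reasoning in the order it came: the energy, then the two bonds, then the look of the transition state. The forecaster reasoned that opening the ring would cost real energy. It reasoned that the open dipole would lie above the ring even with the dinitrogen counted. The forecaster thought that the phenyl group on C3 would conjugate with the developing nitrile carbon. It thought that the dimethoxymethyl group on N8 would ease the negative character building there. The forecaster concluded that these two groups would bring the barrier slightly below that of a bare tetrazole, and that their help would be limited.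

Now the two bonds on the board. The forecaster argued that a nitrogen-nitrogen bond would give way more readily than a carbon-nitrogen bond. It reasoned that the lone pairs on N8 and N4 would repel once the ring opened. The forecaster expected N8-N4 to be the more stretched of the two at the saddle point. C3-N6 was thought to stay shorter through its conjugation with the phenyl group. The forecaster judged that both bonds would have gone roughly the same share of the way toward cleavage. The forecaster concluded that the transition state would be central.

Now we turn to the calculation. Barriers are counted from the minimum at the reactant end of the path; unless something else is named they are given in electronic energy, in the gas phase, at M06-2X/def2-TZVP//B3LYP-D3(BJ)/def2-SVP. How high is the climb from the ring to the saddle point? We arrive at a barrier of 45.7 kcal/mol in electronic energy above the minimum at the reactant end of the path at M06-2X/def2-TZVP//B3LYP-D3(BJ)/def2-SVP in the gas phase. The blind forecast of 40.0 kcal/mol for the barrier in electronic energy above the minimum at the reactant end of the path at M06-2X/def2-TZVP//B3LYP-D3(BJ)/def2-SVP in the gas phase came out 5.7 kcal/mol too low.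

Next we ask what the saddle point looks like. The optimised structure carries a single imaginary frequency of 409i cm-1. We begin with the bond at the phenyl-bearing carbon, where the ring has C3-N6 measuring 1.36 Å at the reactant end of the path. The saddle point has C3-N6 measuring 1.81 Å at the transition state. The forecast of 2.05 Å for C3-N6 came out 0.24 Å too long. The bond on the side of the dimethoxymethyl group starts from N8-N4 measuring 1.33 Å at the reactant end of the path. At the saddle point we see N8-N4 measuring 2.13 Å at the transition state. The forecast of 2.15 Å for N8-N4 came out 0.02 Å too long, which counts as a hit.

Lengths tell us where the atoms stand, and for the electrons we need another measure. By bond order is meant the Wiberg bond order in the IAO basis, by charge the IAO charge, at B3LYP-D3(BJ)/def2-SVP. At the saddle point the two breaking bonds come with a C3-N6 bond order of 0.52 at the transition state and an N8-N4 bond order of 0.34. Between the atoms that stay joined we write a C3-N5 bond order of 1.90 and an N4-N6 bond order of 2.51. On the departing pair we compare charges along the path. The ring starts with N4 with a charge of -0.09 e at the reactant end of the path and N6 with a charge of -0.21 e. At the saddle point we have N4 with a charge of -0.05 e at the transition state and N6 with a charge of -0.07 e.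

What does the motion over the saddle point look like? C3-N6 makes up 80% of the stretching of the two breaking bonds in the imaginary mode, and N8-N4 makes up 20% of the stretching of the two breaking bonds in the imaginary mode. And the whole path? Along the path the bonds change in one stage. How far have the bonds come at the saddle point? C3-N6 stands at 61% of its change in bond order at the transition state, and N8-N4 stands at 74% of its change in bond order. The two breaking bonds have made 67% of their change in bond order on average, and the structure has a synchronicity of 0.91 at the transition state. Where does that leave the saddle point on the path? The blind forecast that the transition state would be central does not hold: this is a late transition state.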